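`C=C(C)[C-:1](C)[NH+:6]=[CH2:5].[CH4:9]`

Start with the ring in which the bonds change: at the saddle point the reacting atoms C1, N6, C5, C9 and H9 form a ring of five atoms. The step as drawn is `C=C(C)[C-:1](C)[NH+:6]=[CH2:5].[CH4:9]>>C=C(C)[CH:1](C)[NH:6][CH2:5][CH3:9]`. The class of this step gathers steps that start from two molecules, drawn from a public data set and recomputed at one level, in each of which, as here, a carbon-carbon bond forms, a carbon-hydrogen bond forms, a carbon-hydrogen bond breaks and a carbon-nitrogen double bond becomes a single bond. In the steps of one class the same bonds change and the same ones share an atom; the members have at most 9 non-hydrogen atoms. The partner `[CH2:5]=[NH+:6][C-:1](C)C(=C)C` is one overall neutral molecule with two formal charges side by side: N6 is positive and C1 is negative. N6 carries one hydrogen, a double bond to C5 and a single bond to C1. C5 is a methylene end. C1 bears a methyl group and an isopropenyl group, joined through that group's central carbon. The other partner, `[CH4:9]`, is methane: C9 carries H9 and three further hydrogens. H9 is the atom that changes partner: C9-H9 breaks and C1-H9 forms, at the carbon drawn with the negative charge. C5-C9 forms at the methylene end, and C5-N6 drops to a single bond in the same step. In the product `C=C(C)[CH:1](C)[NH:6][CH2:5][CH3:9]` both formal charges are gone: C1 bears the former H9 beside its methyl and isopropenyl groups, N6 is a neutral amine nitrogen, and C5 with C9 makes an ethyl group on N6. In this class two molecules meet at the saddle point; its barriers here are measured from the separated molecules, at B3LYP-D3(BJ)/def2-SVP, on that level's own geometries and harmonic frequencies, each gas ideal at 1 atm, 298.15 K. A Gibbs free energy of activation adds to the electronic barrier the changes in zero-point energy, thermal enthalpy and, times minus the temperature, entropy. In electronic energy the barrier is 44.2 kcal/mol, in free energy 53.2 kcal/mol: this step's correction comes to +9.0 kcal/mol. At the saddle point the two partners travel and tumble as one body; the free motion that is lost shows in the entropy term, +10.4 kcal/mol by itself. +9.7 kcal/mol is the median correction over 47 of the class's steps, and +8.0 kcal/mol to +11.7 kcal/mol holds four in five of them; the step told here lies inside that range. An estimate for a further step of the class: its electronic barrier and 9.7 kcal/mol on top, give or take 2.0 kcal/mol; at least four counted steps in five bear that out. This step's own sum, 53.9 kcal/mol, misses the computed 53.2 kcal/mol by 0.7 kcal/mol: inside the margin.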